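`CC(C)[N:7]=[N+:8]=[N-:5].NC(=O)[CH:1]=[CH2:4]`

The ring of atoms in which the bonds change runs N7, N8, N5, C4, C1 and back to N7, a ring of five atoms at the saddle point of this reaction: `CC(C)[N:7]=[N+:8]=[N-:5].NC(=O)[CH:1]=[CH2:4]>>CC(C)[N:7]1[N:8]=[N:5][CH2:4][C@H:1]1C(N)=O`. The step drawn here, read from left to right, is a 1,3-dipolar cycloaddition of an azide to an alkene.

What are the molecules on the left? The azide `CC(C)[N:7]=[N+:8]=[N-:5]` is isopropyl azide, a chain of three nitrogen atoms on a carbon of the isopropyl group. N7 is the nitrogen bonded to that carbon, N8 stands in the middle of the chain with a formal positive charge, and N5 stands at its free end with a formal negative charge. The alkene `[CH2:4]=[CH:1]C(N)=O` is acrylamide. Its double bond joins C1, which carries the amide group, to C4, a methylene end.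

What stands on the right? The product `CC(C)[N:7]1[N:8]=[N:5][CH2:4][C@H:1]1C(N)=O` is a triazoline, a neutral ring with no formal charges left on its nitrogen atoms. As drawn, it has one defined stereocentre, at C1.

Which bonds are new? There are two. N7-C1 forms between the substituted end of the azide chain and the substituted carbon of the alkene. N5-C4 forms between the free end of the azide chain and the methylene end. These two new bonds tie the two ends of the azide chain to the two carbons of the alkene, so a ring closes.

Which bonds give up order? C1-C4 drops to a single bond. N7-N8 drops to a single bond as well. No bond breaks in this reaction: every atom that is joined on the left remains joined on the right.

What do the reacting atoms carry? N7 bears the isopropyl group, whose carbon also holds two methyl groups. N8 and N5 bear no substituent. C1 bears one hydrogen and the amide group, so the carbonyl carbon stands directly next to a reacting atom. C4 bears two hydrogens and no other group. The isopropyl group and the amide group thus end up on neighbouring ring atoms of the product, N7 and C1.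

Energies are electronic, at B3LYP-D3(BJ)/def2-SVP in the gas phase, counted from the complex of the two partners; how far a bond has come means the share made of its change in Wiberg bond order between the path's two ends. 17.4 kcal/mol up to the saddle point, -19.8 kcal/mol from end to end of the path. At the saddle point N7-C1 measures 2.13 Å (bond order 0.32) and N5-C4 measures 2.10 Å (bond order 0.40).

On the mean the two forming bonds have come 37% of their way at the saddle point; the 434 steps of its class computed alike show a median of 35%, eight of ten between 26% and 39%: this step lies inside that span. Halved at the median of their reaction energies, -21.0 kcal/mol, these steps show a median of 34% at the saddle points of the more downhill half and of 37% in the other half: in this class the bonds have come less far at the saddle points of the more downhill steps; this step is of the less downhill half. Three classes computed alike, in the order of their median reaction energies, each with that median and with the median of how far the bonds have come at its saddle points: a Diels-Alder reaction, 3,848 steps: -34.9 kcal/mol, 35%; this step's class, 434 steps: -21.0 kcal/mol, 35%; a [2+2] cycloreversion of a beta-lactam to an alkene and an isocyanate, 34 steps: +13.8 kcal/mol, 66%. On a next step of this step's class allow for 9 points to either side of the class's median: eight of ten or more of its steps lie within that; less far the more downhill that next step is.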